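The forecaster thought first of the acetamido nitrogen on seeing `Cl[C:6]#[N+:3][N-:5]c1ccccc1.CC(=O)N[CH:8]=[CH2:1]>>CC(=O)N[C@@H:8]1[C:6](Cl)=[N:3][N:5](c2ccccc2)[CH2:1]1`. The step drawn here, read from left to right, is a 1,3-dipolar cycloaddition of a nitrile imine to an alkene. Partner A is `Cl[C:6]#[N+:3][N-:5]c1ccccc1`, which bears N3, N5 and C6, and partner B is `[CH2:1]=[CH:8]NC(C)=O`, which bears C1 and C8.

Let us read the drawing slowly before we go on. In partner A the chlorine sits on C6, N3 stands in the middle with its formal positive charge, and N5 carries the formal negative charge and the phenyl group. In partner B the acetamido nitrogen sits on C8, and C1 is the bare methylene end. Two bonds form, C6-C8 and N5-C1, and a five-membered ring closes. C8-C1 drops to a single bond, and C6-N3 drops from a triple to a double bond.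

Now we go back to that first thought. The forecaster reasoned that this nitrogen would push electron density into the double bond of partner B. It reasoned that the chlorine on C6 would add an acceptor influence from the other partner. It expected a moderately low barrier from these two influences, lower than for an unactivated alkene. The forecaster pictured both forming bonds as still long against their final lengths. It expected C6-C8 to sit at a typical partially formed carbon-carbon distance. N5-C1 should stand noticeably longer. The forecaster concluded that the whole geometry would lie closer to the separated partners than to the finished ring, and it judged the transition state early.

Let us leave those notes on the board and turn to the calculation, starting with the new carbon-carbon bond. The optimised saddle point has C6-C8 at 2.34 Å at the transition state. The forecast of 2.20 Å for C6-C8 was 0.14 Å too short, which counts as a hit. Next we look over to the nitrogen end, where the structure shows N5-C1 at 2.41 Å. The forecast of 2.55 Å for N5-C1 was 0.14 Å too long, which counts as a hit. We draw the finished ring beside it, which has C6-C8 at 1.52 Å at the product end of the path and N5-C1 at 1.47 Å.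

How far have these bonds come at the saddle point? We need a yardstick for that question: bond orders are Wiberg bond orders in the IAO basis and charges are IAO charges, at B3LYP-D3(BJ)/def2-SVP. On that yardstick we read C6-C8 with a bond order of 0.23 at the transition state and N5-C1 with a bond order of 0.21. The two forming bonds have made 22% of their change in bond order on average. The blind forecast that the transition state would be early holds: the saddle point is early.

What of the balance between the two new bonds? C6-C8 and N5-C1 are about equally far along at the transition state, and the optimised structure comes with a synchronicity of 0.95 at the transition state. We also write down C6-N3 with a bond order of 1.99 at the transition state, C8-C1 with a bond order of 1.62 and N3-N5 with a bond order of 1.38. And the path as a whole? Along the path the bonds change in one stage.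

We come now to what all this costs, and we fix our terms for energy: here the level is ωB97M-V/def2-TZVP//B3LYP-D3(BJ)/def2-SVP in the gas phase, energies are told in electronic energy and a barrier is measured from the complex of the two partners, save where something else is named. What does it cost to bend each partner into its saddle-point shape? The electronic distortion energy of partner A at B3LYP-D3(BJ)/def2-SVP in the gas phase, 10.3 kcal/mol, is larger than that of partner B, 3.0 kcal/mol. On the other side of the ledger stands an electronic interaction energy of -12.2 kcal/mol between the two distorted partners at the transition state at B3LYP-D3(BJ)/def2-SVP in the gas phase.

Which pairing of frontier orbitals should we draw on the board? The gap from the HOMO of partner A to the LUMO of partner B at B3LYP-D3(BJ)/def2-SVP, 5.8 eV, is larger than the gap from the HOMO of partner B to the LUMO of partner A at B3LYP-D3(BJ)/def2-SVP, 3.9 eV. Let us also follow the electrons across: partner A has taken up 0.05 e of charge at the transition state, and partner B has given up 0.05 e of charge at the transition state.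

Where does the whole step end up? The ring closes with a reaction energy of -66.1 kcal/mol at ωB97M-V/def2-TZVP//B3LYP-D3(BJ)/def2-SVP in the gas phase, in electronic energy, between the minima at the two ends of the path.

The final question on the board is how high the climb is. The calculation gives a 10.8 kcal/mol barrier at ωB97M-V/def2-TZVP//B3LYP-D3(BJ)/def2-SVP in the gas phase, in electronic energy, above the complex of the two partners. The blind forecast of 9.5 kcal/mol for the barrier in electronic energy above the complex of the two partners at ωB97M-V/def2-TZVP//B3LYP-D3(BJ)/def2-SVP in the gas phase was 1.3 kcal/mol too low, which counts as a hit.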